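In `c1cc[n:1]cc1.CCC[C@@H:7](C)[Cl:9]>>CCC[C@H:7](C)[n+:1]1ccccc1.[Cl-:9]`, C7 carries a hydrogen, a methyl group, a propyl group and Cl9, while N1 is the ring nitrogen of pyridine, with a ring carbon on either side. On the right, N1-C7 is a new bond and C7-Cl9 is lost. The ring nitrogen now bears a formal positive charge, and the chlorine stands alone as chloride.

As drawn, from left to right, this step is a Menshutkin-type alkylation of an azine at nitrogen by an alkyl halide.

What climb should these structures lead one to expect? The forecaster reasoned that the lone pair on N1 would be available, but that the ring would leave the nitrogen a moderate nucleophile. Chloride was thought to be a decent leaving group of no outstanding quality. The forecaster expected the methyl and propyl groups on C7 to stand in the way of an approach opposite Cl9. The forecaster mistakenly thought that nothing on C7 would help any positive character developing at carbon, though the methyl and propyl groups do give some help by hyperconjugation. The forecaster expected a barrier somewhat above that of a primary chloride with the same nucleophile.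

And what balance should the step strike? The forecaster reasoned that neutral partners would become a pair of ions. The new bond and the solvation of those ions should only partly repay the loss of the carbon-chlorine bond and the cost of separating charge. The forecaster expected the products to lie uphill of the reactants.

How high is the saddle point, then? The level is ωB97M-V/def2-TZVP//B3LYP-D3(BJ)/ma-def2-SVP (with p functions on hydrogen) in a conductor-like polarizable continuum model of acetonitrile and the energies are given in electronic energy, unless something else is named; a barrier is counted from the separated molecules; the geometries were optimised in that medium too. The calculation finds a 19.6 kcal/mol barrier in electronic energy above the separated molecules at ωB97M-V/def2-TZVP//B3LYP-D3(BJ)/ma-def2-SVP (with p functions on hydrogen) in a conductor-like polarizable continuum model of acetonitrile. The blind forecast of 26.0 kcal/mol for the barrier in electronic energy above the separated molecules at ωB97M-V/def2-TZVP//B3LYP-D3(BJ)/ma-def2-SVP (with p functions on hydrogen) in a conductor-like polarizable continuum model of acetonitrile came out 6.4 kcal/mol too high.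

What happens to that figure as the kind of energy changes? The next kind on the ladder gives a 19.3 kcal/mol barrier in electronic energy with zero-point energy above the separated molecules at ωB97M-V/def2-TZVP//B3LYP-D3(BJ)/ma-def2-SVP (with p functions on hydrogen) in a conductor-like polarizable continuum model of acetonitrile. Enthalpy then brings a 19.8 kcal/mol barrier in enthalpy above the separated molecules at ωB97M-V/def2-TZVP//B3LYP-D3(BJ)/ma-def2-SVP (with p functions on hydrogen) in a conductor-like polarizable continuum model of acetonitrile. In free energy the saddle point carries a 29.3 kcal/mol barrier in free energy (harmonic, 1 atm) above the separated molecules at ωB97M-V/def2-TZVP//B3LYP-D3(BJ)/ma-def2-SVP (with p functions on hydrogen) in a conductor-like polarizable continuum model of acetonitrile. Going from electronic energy to free energy (harmonic, 1 atm) at B3LYP-D3(BJ)/ma-def2-SVP (with p functions on hydrogen) in a conductor-like polarizable continuum model of acetonitrile raises the barrier, counted from the separated molecules, by 9.7 kcal/mol.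

What do the soft vibrations do to the free energy? The treatment of low modes after Grimme gives each vibration an entropy between that of a harmonic oscillator and that of a free rotor, nearer the rotor the softer the vibration, while zero-point energy and enthalpy stay harmonic. With that treatment, the computed value is a 30.9 kcal/mol barrier in free energy (low modes after Grimme, 1 atm) above the separated molecules at ωB97M-V/def2-TZVP//B3LYP-D3(BJ)/ma-def2-SVP (with p functions on hydrogen) in a conductor-like polarizable continuum model of acetonitrile.

Which figures belong to the other standard state? The harmonic treatment there yields a 27.4 kcal/mol barrier in free energy (harmonic, 1 M) above the separated molecules at ωB97M-V/def2-TZVP//B3LYP-D3(BJ)/ma-def2-SVP (with p functions on hydrogen) in a conductor-like polarizable continuum model of acetonitrile. The treatment after Grimme yields a 29.0 kcal/mol barrier in free energy (low modes after Grimme, 1 M) above the separated molecules at ωB97M-V/def2-TZVP//B3LYP-D3(BJ)/ma-def2-SVP (with p functions on hydrogen) in a conductor-like polarizable continuum model of acetonitrile.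

Where does the step lead? The path ends with a reaction energy of -15.3 kcal/mol in electronic energy between the minima at the two ends of the path at ωB97M-V/def2-TZVP//B3LYP-D3(BJ)/ma-def2-SVP (with p functions on hydrogen) in a conductor-like polarizable continuum model of acetonitrile. The geometry's own functional gives a reaction energy of -22.5 kcal/mol in electronic energy between the minima at the two ends of the path at B3LYP-D3(BJ)/ma-def2-SVP (with p functions on hydrogen) in a conductor-like polarizable continuum model of acetonitrile. The two sides have a reaction energy of -12.1 kcal/mol in electronic energy between the separate, relaxed molecules of the two sides at ωB97M-V/def2-TZVP//B3LYP-D3(BJ)/ma-def2-SVP (with p functions on hydrogen) in a conductor-like polarizable continuum model of acetonitrile. The blind forecast of 5.0 kcal/mol for the reaction energy in electronic energy between the separate, relaxed molecules of the two sides at ωB97M-V/def2-TZVP//B3LYP-D3(BJ)/ma-def2-SVP (with p functions on hydrogen) in a conductor-like polarizable continuum model of acetonitrile came out 17.1 kcal/mol too high.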